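Which bonds have to be made and broken in `C=[C:5]([NH:1]N)[C:8](C)(C)[CH:3]=O>>C=[C:5]=[C:8](C)C.N[NH:1][CH:3]=O`? N1-C3 is the one new bond, C8-C3 and N1-C5 break, and C8-C5 rises to a double bond. What does the drawing say about the atoms involved? C5 carries a methylene end and N1, and N1 carries the second nitrogen. C8 carries two methyl groups and the formyl carbon C3. In the same step, then, C3 passes from C8 to N1, and the molecule comes apart into `C=C=C(C)C` and `NNC=O`.

Before any energy can be trusted, what has to be known is where it comes from. The calculation has one saddle point for this step, and there the reacting atoms N1, C3, C8 and C5 form a ring of four atoms. That saddle point and the minima on both sides were optimised at B3LYP-D3(BJ)/def2-SVP in gas phase. Every other level named below is a single point on those geometries.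

Three questions are open. How high is the saddle point, what is the energy of the step as a whole, and how far do these two numbers depend on the level? Unless something else is named, an energy here is an electronic energy at B3LYP-D3(BJ)/def2-SVP in the gas phase, and a barrier is counted from the minimum at the reactant end of the path. The geometry's own level places the saddle point at a barrier of 61.3 kcal/mol in electronic energy above the minimum at the reactant end of the path at B3LYP-D3(BJ)/def2-SVP in the gas phase. For the whole step the calculation has an 8.7 kcal/mol reaction energy in electronic energy between the minima at the two ends of the path at B3LYP-D3(BJ)/def2-SVP in the gas phase.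

A sceptic takes neither number on its own, so what do the same structures give at another level? The single points come to a barrier of 61.4 kcal/mol in electronic energy above the minimum at the reactant end of the path at B3LYP/def2-SVP//B3LYP-D3(BJ)/def2-SVP in the gas phase. The step as a whole carries a 5.2 kcal/mol reaction energy in electronic energy between the minima at the two ends of the path at B3LYP/def2-SVP//B3LYP-D3(BJ)/def2-SVP in the gas phase. How large is the shift in the barrier? In electronic energy in the gas phase, the change from B3LYP-D3(BJ)/def2-SVP to B3LYP/def2-SVP//B3LYP-D3(BJ)/def2-SVP moves the barrier, counted from the minimum at the reactant end of the path, by 0.1 kcal/mol, which counts as about the same.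

What if functional and basis set both change? The single points then come to a barrier of 66.2 kcal/mol in electronic energy above the minimum at the reactant end of the path at M06-2X/def2-TZVP//B3LYP-D3(BJ)/def2-SVP in the gas phase. The step as a whole carries an 11.6 kcal/mol reaction energy in electronic energy between the minima at the two ends of the path at M06-2X/def2-TZVP//B3LYP-D3(BJ)/def2-SVP in the gas phase. Measured against the geometry's own level, in electronic energy in the gas phase, the change from B3LYP-D3(BJ)/def2-SVP to M06-2X/def2-TZVP//B3LYP-D3(BJ)/def2-SVP raises the barrier, counted from the minimum at the reactant end of the path, by 4.9 kcal/mol.

One further level remains to be asked. Its single points come to a barrier of 66.2 kcal/mol in electronic energy above the minimum at the reactant end of the path at ωB97M-V/def2-TZVP//B3LYP-D3(BJ)/def2-SVP in the gas phase. For the whole step the calculation has an 11.9 kcal/mol reaction energy in electronic energy between the minima at the two ends of the path at ωB97M-V/def2-TZVP//B3LYP-D3(BJ)/def2-SVP in the gas phase. Measured in the same way, in electronic energy in the gas phase, the change from B3LYP-D3(BJ)/def2-SVP to ωB97M-V/def2-TZVP//B3LYP-D3(BJ)/def2-SVP raises the barrier, counted from the minimum at the reactant end of the path, by 4.9 kcal/mol.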